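Two bonds have to be made in `CC[N+:3](=[CH2:9])[O-:5].C[C:6](C)=[CH:7]C(=O)C(F)(F)F>>CC[N:3]1[CH2:9][C:6](C)(C)[C@@H:7](C(=O)C(F)(F)F)[O:5]1`: C9-C6 and O5-C7. In the same step, C9-N3 drops to a single bond and C6-C7 drops to a single bond.

The drawing gives the rest. In `[CH2:9]=[N+:3]([O-:5])CC`, N3 carries the ethyl group and a positive formal charge, O5 carries the negative formal charge, and C9 is a methylene end doubly bonded to N3. In `C[C:6](C)=[CH:7]C(=O)C(F)(F)F`, C6 carries two methyl groups, and C7, joined to C6 by the double bond, carries a hydrogen and the trifluoroacetyl group. C9 has to reach C6 and O5 has to reach C7, so N3, C9, C6, C7 and O5 close into the five-membered ring of `CCN1CC(C)(C)[C@@H](C(=O)C(F)(F)F)O1`. The step drawn here, read from left to right, is a 1,3-dipolar cycloaddition of a nitrone to an alkene.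

The saddle point of this step has the reacting atoms in a ring of five atoms, and it is endo, with the carbonyl of the trifluoroacetyl group s-cis to the reacting C6-C7 double bond. It and the minima on both sides were optimised at B3LYP-D3(BJ)/def2-SVP in the gas phase. Each of the other levels discussed here is a single point on those same geometries. What does a change of level do to the barrier while the structures stay as they are? How high is the barrier at each level, and what becomes of the reaction energy?

Unless something else is named, barriers are counted from the separated molecules and given in electronic energy, in the gas phase, at B3LYP-D3(BJ)/def2-SVP. The first single-point level changes the basis set alone: from B3LYP-D3(BJ)/def2-SVP to B3LYP-D3(BJ)/def2-TZVP//B3LYP-D3(BJ)/def2-SVP the barrier, counted from the separated molecules, rises by 7.7 kcal/mol; both barriers are in electronic energy in the gas phase. The second brings in another functional on that basis set: from B3LYP-D3(BJ)/def2-SVP to PBE0-D3(BJ)/def2-TZVP//B3LYP-D3(BJ)/def2-SVP the barrier, counted from the separated molecules, rises by 5.0 kcal/mol; both barriers are in electronic energy in the gas phase. The third and fourth share a further functional, each with a basis set of its own. For the third, from B3LYP-D3(BJ)/def2-SVP to ωB97X-D/6-311+G(d,p)//B3LYP-D3(BJ)/def2-SVP the barrier, counted from the separated molecules, rises by 6.7 kcal/mol; both barriers are in electronic energy in the gas phase. For the fourth, from B3LYP-D3(BJ)/def2-SVP to ωB97X-D/def2-TZVP//B3LYP-D3(BJ)/def2-SVP the barrier, counted from the separated molecules, rises by 9.2 kcal/mol; both barriers are in electronic energy in the gas phase.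

Now the barriers themselves, in the same order of levels, opening with the geometry's own. In the calculation, the barrier in electronic energy above the separated molecules in the gas phase, always with the saddle point and the minima on both sides as optimised at B3LYP-D3(BJ)/def2-SVP, comes to 2.7 kcal/mol at B3LYP-D3(BJ)/def2-SVP, 10.4 kcal/mol at B3LYP-D3(BJ)/def2-TZVP, 7.7 kcal/mol at PBE0-D3(BJ)/def2-TZVP, 9.4 kcal/mol at ωB97X-D/6-311+G(d,p) and 11.9 kcal/mol at ωB97X-D/def2-TZVP.

The reaction energies come in that order too. The geometry's own level returns a -23.9 kcal/mol reaction energy at B3LYP-D3(BJ)/def2-SVP in the gas phase, in electronic energy, between the separate, relaxed molecules of the two sides. The first single point returns a -15.1 kcal/mol reaction energy at B3LYP-D3(BJ)/def2-TZVP//B3LYP-D3(BJ)/def2-SVP in the gas phase, in electronic energy, between the separate, relaxed molecules of the two sides. The second has a -24.0 kcal/mol reaction energy at PBE0-D3(BJ)/def2-TZVP//B3LYP-D3(BJ)/def2-SVP in the gas phase, in electronic energy, between the separate, relaxed molecules of the two sides. The third has a -25.5 kcal/mol reaction energy at ωB97X-D/6-311+G(d,p)//B3LYP-D3(BJ)/def2-SVP in the gas phase, in electronic energy, between the separate, relaxed molecules of the two sides. The fourth has a -23.6 kcal/mol reaction energy at ωB97X-D/def2-TZVP//B3LYP-D3(BJ)/def2-SVP in the gas phase, in electronic energy, between the separate, relaxed molecules of the two sides.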